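`C[C@@:4]1([CH:3]=O)[CH:9]=[CH:1][CH:6]=[C:8]1c1ccccc1Cl>>C[C:4]1=[CH:9][CH:1]=[CH:6][C@:8]1(c1ccccc1Cl)[CH:3]=O`

`C[C@@:4]1([CH:3]=O)[CH:9]=[CH:1][CH:6]=[C:8]1C1CCCC1>>C[C:4]1=[CH:9][CH:1]=[CH:6][C@:8]1(C1CCCC1)[CH:3]=O`

Read from left to right, both reactions drawn here are of one class: each is a [1,5]-sigmatropic shift of an acyl group around a cyclopentadiene ring.

One group separates the two reactants: the substituent on C8 is a 2-chlorophenyl ring in the 2-chlorophenyl member and a cyclopentyl ring in the cyclopentyl member. In the 2-chlorophenyl member, the chlorine atom stands on the phenyl carbon next to the one bonded to C8. In the cyclopentyl member, a saturated ring is joined to C8 through one of its carbons. The rest of the drawing is common to both reactions. Each reactant is built on a cyclopentadiene ring of five carbon atoms. Its atoms run C4, C9, C1, C6, C8 and back to C4. C4 is the saturated ring carbon and bears a methyl group and a formyl group, whose carbon is C3. Double bonds join C9 to C1 and C6 to C8. In the reaction, the formyl group passes from C4 to the neighbouring ring atom C8: C3-C8 forms and C3-C4 breaks. In the same step, C4-C9 rises to a double bond and C6-C1 rises to a double bond. C8-C6 drops to a single bond, and C1-C9 drops to a single bond. The varied group thus stands on an atom that gains a bond, and that atom is the ring neighbour of C4, the atom that gives up C3. Each product is again a cyclopentadiene ring, now with C8 as its saturated carbon, bearing the varied group and the formyl group, and with the methyl group on the doubly bonded C4.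

Both members' barriers are counted from the reactant at its lowest located minimum; every barrier below is an electronic energy at B3LYP-D3(BJ)/def2-SVP; a gap is called only where it is larger than 1.0 kcal/mol; the energies in both media rest on the geometries optimised in the gas phase. In the gas phase the calculation gives 15.0 kcal/mol for the 2-chlorophenyl member and 13.8 kcal/mol for the cyclopentyl member: the cyclopentyl member has the lower barrier, by 1.2 kcal/mol. In a conductor-like polarizable continuum model of acetonitrile, the 2-chlorophenyl member has a barrier of 14.9 kcal/mol and the cyclopentyl member one of 14.4 kcal/mol: 0.5 kcal/mol apart, and so too close to call. The barriers move by -0.1 kcal/mol for the 2-chlorophenyl member and by +0.6 kcal/mol for the cyclopentyl member between the gas phase and the conductor-like model of acetonitrile; taken as the cyclopentyl member's barrier less the 2-chlorophenyl member's, the gap is -1.2 kcal/mol in the gas phase and -0.5 kcal/mol in the conductor-like model of acetonitrile, a move of 0.7 kcal/mol. Over 119 counted pairs, made of 98 reactions of this class, by size, the median move is 0.4 kcal/mol for a barrier and 0.3 kcal/mol for a gap, and eight gaps of ten move by 0.7 kcal/mol or less; where the gap is called in the gas phase, in 33 pairs, the order holds in the conductor-like model of acetonitrile in 28, turns in none and is too close to call in 5; the class's count takes in this pair too. If a further pair of this class is in question, take the gap in the gas phase as the estimate of the gap in the conductor-like model of acetonitrile, usually to within 0.7 kcal/mol; the barriers themselves move somewhat further: 0.4 kcal/mol in the median against 0.3 kcal/mol, less than twice as far; these numbers are on the change of medium alone, not on how true the continuum model is. With 0.7 kcal/mol, the move of this pair's gap lies within the allowance of 0.7 kcal/mol; the pair's order, called in the gas phase, comes too close to call in the conductor-like model of acetonitrile.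

How often such an estimate holds was counted on some computed cases of the class; for further cases it may hold less often.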